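`CC(C)(c1ccoc1)[C:3]#[CH:4].C[S:9][OH:2]>>CC(C)(c1ccoc1)/[CH:3]=[CH:4]/[S@@:9](C)=[O:2]`

`CCC(=O)C(C)(C)[C:3]#[CH:4].C[S:9][OH:2]>>CCC(=O)C(C)(C)/[CH:3]=[CH:4]/[S@:9](C)=[O:2]`

Taken from left to right as drawn, the one reaction is a syn addition of a sulfenic acid to an alkyne over five centres, giving the vinyl sulfoxide and so is the other.

In the 3-furyl member and the propanoyl member alike, the left-hand side holds two molecules: the same sulfenic acid, with a methyl group on S9 and H2 on O2, and a terminal alkyne. C4 is the alkyne end that carries its own hydrogen, and C3 is bonded to a carbon bearing two methyl groups. The right-hand side of each reaction holds one molecule, a vinyl sulfoxide. Two bonds are new there: C3-H2 forms, and C4-S9 forms. O2-H2 breaks. C3-C4, a triple bond on the left-hand side, is drawn as a double bond on the right-hand side, with S9 on C4 and the carbon bearing the two methyl groups on C3 trans across it. O2-S9 goes from a single bond to a double bond as drawn. The one group that is changed sits on that same carbon. In the 3-furyl member it is a five-membered furan ring, joined through a ring carbon. In the propanoyl member it is a carbonyl carbon carrying an ethyl group. On both sides of each reaction, this group stands on no atom whose bonds change and next to none: the carbon bearing the two methyl groups lies between it and C3.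

In the solvent model no structure is relaxed again: reactants and products stand as optimised in the gas phase; a reaction energy is, for both members, the difference between the separate, relaxed molecules of the two sides, left-hand side subtracted from right-hand side; the four reaction energies are electronic energies, computed at B3LYP-D3(BJ)/def2-SVP; lower means further towards the negative; at 1.0 kcal/mol or less apart, two reaction energies are too close to call.

Taken in the gas phase, the reaction energy is -27.4 kcal/mol in the 3-furyl member's case and -25.5 kcal/mol in the propanoyl member's: the 3-furyl member is lower in reaction energy by 1.9 kcal/mol.

In a conductor-like polarizable continuum model of toluene the reaction energy of the 3-furyl member is -26.9 kcal/mol and that of the propanoyl member -25.5 kcal/mol; the two differ by 1.4 kcal/mol, with the 3-furyl member the lower.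

On paper, the propanoyl member's reaction forwards and the 3-furyl member's backwards add up to an exchange, whose energy is the propanoyl member's reaction energy less the 3-furyl member's.

As the medium changes, the 3-furyl member's reaction energy shifts by +0.5 kcal/mol, the propanoyl member's by 0.0 kcal/mol; the difference between the two changes by 0.5 kcal/mol, from +1.9 kcal/mol to +1.4 kcal/mol.

In this class, where 217 pairs of 172 reactions are counted, a reaction energy shifts by 0.5 kcal/mol in the median, a difference by 0.3 kcal/mol (sizes only); eight in ten differences change by 0.5 kcal/mol at most; for the 144 pairs that can be ranked in the gas phase, the ranking in the conductor-like model of toluene is the same in 137, reversed in none and too close to call in 7; this pair is part of that count.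

For one more pair from the class, no correction is applied: the difference in the gas phase is taken over in the conductor-like model of toluene, and eight times out of ten that misses by 0.5 kcal/mol or less; of the 144 ranked pairs the ranking survives in 137; the 0.3 kcal/mol of a difference compares with 0.5 kcal/mol for a reaction energy on its own: larger, though not double; whether the continuum model is right in itself, these counts do not say.

This pair: a change of 0.5 kcal/mol in the difference, within the 0.5 kcal/mol that covers eight pairs in ten; and the 3-furyl member keeps the lower reaction energy from the gas phase to the conductor-like model of toluene.

How often such an estimate holds was counted on some computed cases of the class; for further cases it may hold less often.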